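`Cl[C:6]#[N+:2][O-:8].O=C1C=CC(=O)N1C[CH:7]=[CH2:5]`

Let us put the bonds on the board. C6-C5 forms, and O8-C7 forms. Those are the two new bonds, and nothing drawn is broken outright. The partners are `Cl[C:6]#[N+:2][O-:8]`, a chlorine on C6, then N2, then O8 carrying the formal negative charge, and `O=C1C=CC(=O)N1C[CH:7]=[CH2:5]`, where the allyl group hangs on the imide nitrogen through a methylene and ends in the C7 and C5 alkene. C5 is the terminal methylene end; C7 is the inner carbon, the one that bears the methylene link to the imide.

In the product, `O=C1C=CC(=O)N1C[C@@H:7]1[O:8][N:2]=[C:6](Cl)[CH2:5]1`, we read a five-membered ring: C7, O8, N2, C6, C5. Within it C6-N2 drops to a double bond, and C5-C7 drops to a single bond. The chlorine stays on C6, and the ring alkene of the imide is drawn unchanged on both sides. The reacting atoms at the transition state form a ring of five atoms.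

What do we want to know? How do the bonds change along the path? Where on that path does the transition state lie? How high is the climb? And how long are the two new contacts at chosen points on the way?

Two conventions before any number goes up. On the bonds, by bond order is meant the Wiberg bond order in the IAO basis. On the energies, what follows is electronic energy at B3LYP-D3(BJ)/def2-SVP in the gas phase wherever nothing else is named, with each barrier counted from the complex of the two partners.

As for the course of the path, along the path the bonds change in one stage.

Now we walk from the reactant end. We look at the carbon end and the oxygen end of the three-atom unit, each facing its alkene carbon. In the calculation, 3% into the stretch of the path in which the bonds change, the electronic energy at B3LYP-D3(BJ)/def2-SVP in the gas phase stands at 6.1 kcal/mol above the complex of the two partners; C6-C5 is 2.55 Å long (bond order 0.07), O8-C7 is 2.71 Å long (0.05).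

Next we ask where the top is. On that count, the transition state lies at 27% of the stretch of the path in which the bonds change, and judged by how far the bond changes have come, the transition state is early.

Each new bond has its own midpoint to look up. For the carbon-carbon contact, C6-C5 reaches half of its change at 42% of the stretch of the path in which the bonds change. For the oxygen-carbon contact, O8-C7 reaches half of its change at 54% of that stretch.

Between those two marks there is a point worth a look at both contacts and at the energy. There, 49% into the stretch of the path in which the bonds change, the electronic energy at B3LYP-D3(BJ)/def2-SVP in the gas phase stands at 3.4 kcal/mol above the complex of the two partners; C6-C5 is 1.91 Å long (bond order 0.62), O8-C7 is 2.30 Å long (0.40).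

That leaves the height of the climb. The optimised saddle point corresponds to a barrier in electronic energy above the complex of the two partners at B3LYP-D3(BJ)/def2-SVP in the gas phase that comes to 9.7 kcal/mol. On the same geometries, a second single-point treatment yields a barrier in electronic energy above the complex of the two partners at ωB97M-V/def2-TZVP//B3LYP-D3(BJ)/def2-SVP in the gas phase that comes to 13.4 kcal/mol.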